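`CC(=O)/[CH:4]=[N+:7](\C)[CH2-:3].CO/[CH:9]=[CH:1]/C`

Reading the drawing first. N7 carries a methyl group and a formal positive charge. It sits between C3, a methylene end with the formal negative charge, and C4, which bears an acetyl group and a double bond to N7. In the other partner, C9 bears a methoxy group, C1 bears a methyl group, and the two share a double bond.

`CC(=O)/[CH:4]=[N+:7](\C)[CH2-:3].CO/[CH:9]=[CH:1]/C>>CO[C@@H:9]1[CH2:3][N:7](C)[C@@H:4](C(C)=O)[C@H:1]1C`

C4-C1 and C3-C9 form, and C1-C9 and C4-N7 drop to single bonds. The product is drawn with a five-membered ring holding one nitrogen. The step drawn here, read from left to right, is a 1,3-dipolar cycloaddition of an azomethine ylide to an alkene. The transition state has the endo shape, with the acetyl carbonyl group s-cis to the reacting C4-N7 double bond. Endo and exo go by the alkene's methyl group here, and not by its ether group.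

How high should the climb be? The forecaster argued that the acetyl group on C4 would stabilise the reactant more than the transition state, and that this would raise the barrier. The forecaster reasoned that the pairing of C3 with C9 and C4 with C1 would go against the best orbital overlap. On the energy of the whole step, it reasoned that two pi interactions would give way to two strong carbon-carbon single bonds, so the step should be strongly exothermic. It thought that lost conjugation with the acetyl group and the cis placing of the methoxy, methyl and acetyl groups would take some of that back, though it was mistaken about the methoxy group, which is trans to the other two in the drawn product.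

What follows is electronic energy at ωB97M-V/def2-TZVP on geometries from B3LYP-D3(BJ)/def2-SVP in the gas phase, with each barrier counted from the separated molecules, wherever nothing else is named. For the saddle point the calculation gives a barrier of 8.6 kcal/mol at ωB97M-V/def2-TZVP//B3LYP-D3(BJ)/def2-SVP in the gas phase, in electronic energy, above the separated molecules. The blind forecast of 14.0 kcal/mol for the barrier in electronic energy above the separated molecules at ωB97M-V/def2-TZVP//B3LYP-D3(BJ)/def2-SVP in the gas phase turned out 5.4 kcal/mol too high.

Now up the ladder of energy kinds, one term at a time. The first rung is a barrier of 9.5 kcal/mol at ωB97M-V/def2-TZVP//B3LYP-D3(BJ)/def2-SVP in the gas phase, in electronic energy with zero-point energy, above the separated molecules. The enthalpy of activation is the heat content of the saddle point minus that of the separated molecules, with thermal terms included. That rung stands as a barrier of 9.2 kcal/mol at ωB97M-V/def2-TZVP//B3LYP-D3(BJ)/def2-SVP in the gas phase, in enthalpy, above the separated molecules. For the shift itself, at B3LYP-D3(BJ)/def2-SVP in the gas phase, enthalpy in place of electronic energy moves the barrier, counted from the separated molecules, by 0.6 kcal/mol: the two values count as about the same.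

Free energy is the next rung, and here the calculation has a barrier of 22.1 kcal/mol at ωB97M-V/def2-TZVP//B3LYP-D3(BJ)/def2-SVP in the gas phase, in free energy (harmonic, 1 atm), above the separated molecules. Worth noting for later: at B3LYP-D3(BJ)/def2-SVP in the gas phase, free energy (harmonic, 1 atm) in place of electronic energy raises the barrier, counted from the separated molecules, by 13.5 kcal/mol. The treatment of the low modes comes next, giving a barrier of 22.8 kcal/mol at ωB97M-V/def2-TZVP//B3LYP-D3(BJ)/def2-SVP in the gas phase, in free energy (low modes after Grimme, 1 atm), above the separated molecules. The last choice is the standard state, which gives a barrier of 20.2 kcal/mol at ωB97M-V/def2-TZVP//B3LYP-D3(BJ)/def2-SVP in the gas phase, in free energy (harmonic, 1 M), above the separated molecules. With the Grimme treatment, the same choice gives a barrier of 20.9 kcal/mol at ωB97M-V/def2-TZVP//B3LYP-D3(BJ)/def2-SVP in the gas phase, in free energy (low modes after Grimme, 1 M), above the separated molecules.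

Now where the step leads. The path ends with a reaction energy of -45.1 kcal/mol at ωB97M-V/def2-TZVP//B3LYP-D3(BJ)/def2-SVP in the gas phase, in electronic energy, between the minima at the two ends of the path. The geometry method itself gives a reaction energy of -35.1 kcal/mol at B3LYP-D3(BJ)/def2-SVP in the gas phase, in electronic energy, between the minima at the two ends of the path. The full separation gives a reaction energy of -56.5 kcal/mol at ωB97M-V/def2-TZVP//B3LYP-D3(BJ)/def2-SVP in the gas phase, in electronic energy, between the separate, relaxed molecules of the two sides. The blind forecast of -37.0 kcal/mol for the reaction energy in electronic energy between the separate, relaxed molecules of the two sides at ωB97M-V/def2-TZVP//B3LYP-D3(BJ)/def2-SVP in the gas phase turned out 19.5 kcal/mol too high.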